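Exam question: for the step `O=[C:5]=[C:9](Cl)Cl.C[C:1]#[C:4]Cc1ccccc1>>C[C:1]1=[C:4](Cc2ccccc2)[C:9](Cl)(Cl)[C:5]1=O`, what is "the barrier", and how can several different numbers all be correct for one and the same saddle point?

Two new bonds have to be made: C9-C4 forms and C5-C1 forms. C9-C5 of the first reactant drops to a single bond, and the triple bond C1-C4 of the second reactant becomes a double bond. No pair of atoms comes apart in the drawing; what is given up is bond order. The carbon-oxygen double bond on C5 stays as drawn, and so do the two chlorine atoms on C9, the methyl group on C1 and the benzyl group on C4. The labels also fix which end goes where: C4, bearing the benzyl group, becomes bonded to C9, and C1, bearing the methyl group, becomes bonded to C5. The product has a four-membered ring of carbon atoms, with a carbonyl group as one of its members.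

The step drawn here, read from left to right, is a [2+2] cycloaddition of a ketene with an alkyne to a cyclobutenone.

A barrier is a difference between two energies, so quoting one means naming the kind of energy, the zero, the level and the medium. Four questions are then open. How high does the saddle point stand above the two separated reactants? What becomes of that figure when the same geometries are treated at other levels? What does a continuum medium do to it? And where does the step end?

One convention comes first: unless something else is named, an energy here is an electronic energy at ωB97M-V/def2-TZVP on geometries from B3LYP-D3(BJ)/def2-SVP in the gas phase and a barrier is counted from the separated molecules. The climb from the two reactants to the saddle point comes out as a barrier of 10.6 kcal/mol in electronic energy above the separated molecules at ωB97M-V/def2-TZVP//B3LYP-D3(BJ)/def2-SVP in the gas phase.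

Now keep the geometries as they are and replace the method for the energy alone. Set side by side, the barrier in electronic energy above the separated molecules in the gas phase, always with the saddle point and the minima on both sides as optimised at B3LYP-D3(BJ)/def2-SVP, comes to 4.1 kcal/mol at B3LYP-D3(BJ)/def2-SVP, 8.1 kcal/mol at M06-2X/6-31G(d), 9.1 kcal/mol at ωB97X-D/6-311+G(d,p) and 10.6 kcal/mol at ωB97M-V/def2-TZVP. Counted against the level that supplied the geometries, in electronic energy in the gas phase, the change from B3LYP-D3(BJ)/def2-SVP to M06-2X/6-31G(d)//B3LYP-D3(BJ)/def2-SVP raises the barrier, counted from the separated molecules, by 4.0 kcal/mol. Likewise, in electronic energy in the gas phase, the change from B3LYP-D3(BJ)/def2-SVP to ωB97X-D/6-311+G(d,p)//B3LYP-D3(BJ)/def2-SVP raises the barrier, counted from the separated molecules, by 5.0 kcal/mol.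

The medium is the last thing to vary. At B3LYP-D3(BJ)/def2-SVP, in electronic energy, a conductor-like polarizable continuum model of acetonitrile in place of the gas phase lowers the barrier, counted from the separated molecules, by 3.2 kcal/mol. Next, at B3LYP-D3(BJ)/def2-SVP, in electronic energy, the SMD (solvation model based on density) continuum model of acetonitrile in place of the gas phase lowers the barrier, counted from the separated molecules, by 3.1 kcal/mol. Turning to the other solvent, at B3LYP-D3(BJ)/def2-SVP, in electronic energy, a conductor-like polarizable continuum model of toluene in place of the gas phase lowers the barrier, counted from the separated molecules, by 1.6 kcal/mol.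

That leaves the end of the path, the four-membered ring. The step shows a reaction energy that comes to -52.6 kcal/mol in electronic energy between the minima at the two ends of the path at ωB97M-V/def2-TZVP//B3LYP-D3(BJ)/def2-SVP in the gas phase. It also shows a reaction energy that comes to -52.4 kcal/mol in electronic energy between the minima at the two ends of the path at B3LYP-D3(BJ)/def2-SVP in the gas phase.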